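Which bonds have to be made and broken in `O=c1o[cH:3][cH:7][cH:1][cH:9]1.COB(OC)[C:4]#[CH:8]>>COB(OC)[C:4]1=[CH:8][C@@H:9]2C(=O)O[C@H:3]1[CH:7]=[CH:1]2`? Two bonds form, C9-C8 and C3-C4, and no bond is drawn as broken outright. What else has to give? The triple bond C8-C4 becomes a double bond, C9-C1 and C7-C3 each drop to a single bond, and C1-C7 rises to a double bond. C3 carries the ring oxygen, C9 the carbonyl carbon, and C4 the boron with its two methoxy groups. As drawn, from left to right, this step is a Diels-Alder reaction of a 2-pyrone with an alkyne.

Before any number is trusted, what has to be known about its origin? The saddle point and the minima on both sides were optimised at B3LYP-D3(BJ)/def2-SVP in the gas phase, and every other level here is a single point on those geometries. How high is the barrier, and what does a change of level do to it? A sceptic takes the second question before the first. Unless something else is named, an energy here is an electronic energy at B3LYP-D3(BJ)/def2-SVP in the gas phase and a barrier is counted from the separated molecules.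

Begin with the level that shares the basis set of the geometry: from B3LYP-D3(BJ)/def2-SVP to B3LYP/def2-SVP//B3LYP-D3(BJ)/def2-SVP the barrier, counted from the separated molecules, rises by 9.7 kcal/mol; both barriers are in electronic energy in the gas phase. Now a different basis set: from B3LYP-D3(BJ)/def2-SVP to B3LYP-D3(BJ)/6-31G(d)//B3LYP-D3(BJ)/def2-SVP the barrier, counted from the separated molecules, moves by 0.5 kcal/mol: the two values count as about the same; both barriers are in electronic energy in the gas phase. Next stands a level with another functional and another basis set: from B3LYP-D3(BJ)/def2-SVP to M06-2X/def2-TZVP//B3LYP-D3(BJ)/def2-SVP the barrier, counted from the separated molecules, rises by 4.6 kcal/mol; both barriers are in electronic energy in the gas phase. Take a further functional on the basis set of the geometry: from B3LYP-D3(BJ)/def2-SVP to ωB97X-D/def2-SVP//B3LYP-D3(BJ)/def2-SVP the barrier, counted from the separated molecules, rises by 3.3 kcal/mol; both barriers are in electronic energy in the gas phase. The same functional on the other basis set remains: from B3LYP-D3(BJ)/def2-SVP to ωB97X-D/def2-TZVP//B3LYP-D3(BJ)/def2-SVP the barrier, counted from the separated molecules, rises by 6.9 kcal/mol; both barriers are in electronic energy in the gas phase.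

With the shifts in hand, what are the barriers themselves? On the geometries optimised at B3LYP-D3(BJ)/def2-SVP, the saddle point's and those of the minima on both sides, the barrier in electronic energy above the separated molecules in the gas phase comes to 15.7 kcal/mol at B3LYP-D3(BJ)/def2-SVP, 25.4 kcal/mol at B3LYP/def2-SVP, 15.2 kcal/mol at B3LYP-D3(BJ)/6-31G(d), 20.3 kcal/mol at M06-2X/def2-TZVP, 19.0 kcal/mol at ωB97X-D/def2-SVP and 22.6 kcal/mol at ωB97X-D/def2-TZVP.

And what separates the two sides of the step, level by level? The calculation starts from a reaction energy of -32.8 kcal/mol at B3LYP-D3(BJ)/def2-SVP in the gas phase, in electronic energy, between the separate, relaxed molecules of the two sides. Beside it stands a reaction energy of -24.4 kcal/mol at B3LYP/def2-SVP//B3LYP-D3(BJ)/def2-SVP in the gas phase, in electronic energy, between the separate, relaxed molecules of the two sides. Then comes a reaction energy of -33.1 kcal/mol at B3LYP-D3(BJ)/6-31G(d)//B3LYP-D3(BJ)/def2-SVP in the gas phase, in electronic energy, between the separate, relaxed molecules of the two sides. The next entry is a reaction energy of -30.7 kcal/mol at M06-2X/def2-TZVP//B3LYP-D3(BJ)/def2-SVP in the gas phase, in electronic energy, between the separate, relaxed molecules of the two sides. The remaining pair begins with a reaction energy of -38.9 kcal/mol at ωB97X-D/def2-SVP//B3LYP-D3(BJ)/def2-SVP in the gas phase, in electronic energy, between the separate, relaxed molecules of the two sides. It closes with a reaction energy of -32.5 kcal/mol at ωB97X-D/def2-TZVP//B3LYP-D3(BJ)/def2-SVP in the gas phase, in electronic energy, between the separate, relaxed molecules of the two sides.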